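Start with the groups on the reacting atoms in `Cl[C:6]1=[CH:3]C[CH:8]=[CH:9]1.C/[N:1]=[CH:4]/c1ccccc1Cl>>C[N:1]1[C@H:3]2C[C@H:8]([CH:9]=[C:6]2Cl)[C@H:4]1c1ccccc1Cl`. In the five-membered ring, a chlorine sits on C6, next to C3, and a methylene carbon links C3 to C8. On the imine, a methyl group sits on N1 and an ortho-chlorophenyl group sits on C4. Which bonds must change? C8-C4 and C3-N1 form. C4-N1 drops to a single bond, as do C8-C9 and C6-C3, and C9-C6 rises to a double bond. As drawn, from left to right, this step is a hetero-Diels-Alder reaction of a diene with a heterodienophile. Now count the ring that the reacting atoms form at the transition state: six atoms, on the exo path.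

How high should the barrier be? The forecaster reasoned that neither partner was strongly activated. The forecaster thought the lone methyl group on N1 would do nothing to lower the empty orbital of the imine. The forecaster judged the twisted aryl ring to be a weak activator and the net effect of the chlorine to be small. The locked ring of the diene should help, the forecaster argued, but the unactivated neutral pairing in the gas phase was expected to outweigh that help.

And the energy of the whole step? Trading two pi bonds for two sigma bonds should release energy, in the forecaster's view. The forecaster reasoned that the weaker carbon-nitrogen sigma bond, the bridged skeleton and some lost conjugation should give part of that energy back.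

Now for the numbers, and first the convention: unless something else is named, an energy here is an electronic energy at ωB97M-V/def2-TZVP on geometries from B3LYP-D3(BJ)/def2-SVP in the gas phase and a barrier is counted from the separated molecules. The calculation gives a 21.1 kcal/mol barrier at ωB97M-V/def2-TZVP//B3LYP-D3(BJ)/def2-SVP in the gas phase, in electronic energy, above the separated molecules. The blind forecast of 25.0 kcal/mol for the barrier in electronic energy above the separated molecules at ωB97M-V/def2-TZVP//B3LYP-D3(BJ)/def2-SVP in the gas phase lies 3.9 kcal/mol over the calculated value.

What happens when you leave the bare electronic energy? The next kind brings a 23.2 kcal/mol barrier at ωB97M-V/def2-TZVP//B3LYP-D3(BJ)/def2-SVP in the gas phase, in electronic energy with zero-point energy, above the separated molecules. Then you reach a 22.3 kcal/mol barrier at ωB97M-V/def2-TZVP//B3LYP-D3(BJ)/def2-SVP in the gas phase, in enthalpy, above the separated molecules. After that stands a 37.5 kcal/mol barrier at ωB97M-V/def2-TZVP//B3LYP-D3(BJ)/def2-SVP in the gas phase, in free energy (harmonic, 1 atm), above the separated molecules.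

The treatment of low modes after Grimme places each vibration's entropy between that of a harmonic oscillator and that of a free rotor, the softer the vibration the closer to the rotor, while zero-point energy and enthalpy stay harmonic. With that treatment you get a 38.1 kcal/mol barrier at ωB97M-V/def2-TZVP//B3LYP-D3(BJ)/def2-SVP in the gas phase, in free energy (low modes after Grimme, 1 atm), above the separated molecules. What about the standard state? The harmonic route arrives at a 35.6 kcal/mol barrier at ωB97M-V/def2-TZVP//B3LYP-D3(BJ)/def2-SVP in the gas phase, in free energy (harmonic, 1 M), above the separated molecules. The route after Grimme arrives at a 36.2 kcal/mol barrier at ωB97M-V/def2-TZVP//B3LYP-D3(BJ)/def2-SVP in the gas phase, in free energy (low modes after Grimme, 1 M), above the separated molecules.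

What if the count starts somewhere else? Then you meet a 33.1 kcal/mol barrier at ωB97M-V/def2-TZVP//B3LYP-D3(BJ)/def2-SVP in the gas phase, in free energy (harmonic, 1 M), above the complex of the two partners. Beside it stands a 28.1 kcal/mol barrier at ωB97M-V/def2-TZVP//B3LYP-D3(BJ)/def2-SVP in the gas phase, in electronic energy, above the complex of the two partners. How far apart do the two zeros lie? Counted from the complex of the two partners the barrier in electronic energy at B3LYP-D3(BJ)/def2-SVP in the gas phase is 9.5 kcal/mol higher than counted from the separated molecules. One caution: in a basis of this size each partner borrows the other's basis functions once the two are close, which lowers the complex and the transition state by a few kcal/mol against the separated molecules (basis-set superposition).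

Where does the step lead? The path shows a -8.9 kcal/mol reaction energy at B3LYP-D3(BJ)/def2-SVP in the gas phase, in electronic energy, between the minima at the two ends of the path. It also shows a -13.2 kcal/mol reaction energy at ωB97M-V/def2-TZVP//B3LYP-D3(BJ)/def2-SVP in the gas phase, in electronic energy, between the minima at the two ends of the path. The two sides show a -20.1 kcal/mol reaction energy at ωB97M-V/def2-TZVP//B3LYP-D3(BJ)/def2-SVP in the gas phase, in electronic energy, between the separate, relaxed molecules of the two sides. The blind forecast of -21.0 kcal/mol for the reaction energy in electronic energy between the separate, relaxed molecules of the two sides at ωB97M-V/def2-TZVP//B3LYP-D3(BJ)/def2-SVP in the gas phase lies 0.9 kcal/mol under the calculated value and counts as a hit.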